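What is the barrier of the step `C[N:6](C)CC1CC1.N#C[CH2:7][Br:5]>>C[N+:6](C)(CC1CC1)[CH2:7]C#N.[Br-:5]`, and what becomes of that number as the kind of energy changes?

N6-C7 forms and C7-Br5 breaks. N6 is the amine nitrogen of `C[N:6](C)CC1CC1`, where it carries two methyl groups and a cyclopropylmethyl group. C7 is the methylene carbon of `N#C[CH2:7][Br:5]`, bonded to the cyano group and to Br5. In the product N6 bears four carbon groups and a formal positive charge, and Br5 has left as bromide with a formal negative charge. Two neutral molecules thus become a pair of ions. The three-membered ring stays as drawn on both sides. As drawn, from left to right, this step is a Menshutkin reaction (an amine with an alkyl halide).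

How high is the saddle point between these two sides, and how does its height read in each kind of energy? Unless something else is named, an energy here is an electronic energy at ωB97M-V/def2-TZVP on geometries from B3LYP-D3(BJ)/ma-def2-SVP (with p functions on hydrogen) in a conductor-like polarizable continuum model of acetonitrile, and a barrier is counted from the separated molecules; the geometries were optimised in that medium too. The bare electronic energy comes first, and the calculation finds a barrier of 10.3 kcal/mol in electronic energy above the separated molecules at ωB97M-V/def2-TZVP//B3LYP-D3(BJ)/ma-def2-SVP (with p functions on hydrogen) in a conductor-like polarizable continuum model of acetonitrile. Counting zero-point energy brings a barrier of 11.7 kcal/mol in electronic energy with zero-point energy above the separated molecules at ωB97M-V/def2-TZVP//B3LYP-D3(BJ)/ma-def2-SVP (with p functions on hydrogen) in a conductor-like polarizable continuum model of acetonitrile. Enthalpy then shows a barrier of 11.8 kcal/mol in enthalpy above the separated molecules at ωB97M-V/def2-TZVP//B3LYP-D3(BJ)/ma-def2-SVP (with p functions on hydrogen) in a conductor-like polarizable continuum model of acetonitrile.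

How large is the step to free energy? The harmonic treatment gives a barrier of 23.5 kcal/mol in free energy (harmonic, 1 atm) above the separated molecules at ωB97M-V/def2-TZVP//B3LYP-D3(BJ)/ma-def2-SVP (with p functions on hydrogen) in a conductor-like polarizable continuum model of acetonitrile. Seen as a shift, going from electronic energy to free energy (harmonic, 1 atm) at B3LYP-D3(BJ)/ma-def2-SVP (with p functions on hydrogen) in a conductor-like polarizable continuum model of acetonitrile raises the barrier, counted from the separated molecules, by 13.1 kcal/mol.

In the treatment of low modes after Grimme, the entropy of each vibration lies between that of a harmonic oscillator and that of a free rotor, the softer vibrations standing closer to the rotor, while zero-point energy and enthalpy stay harmonic. This treatment brings a barrier of 24.5 kcal/mol in free energy (low modes after Grimme, 1 atm) above the separated molecules at ωB97M-V/def2-TZVP//B3LYP-D3(BJ)/ma-def2-SVP (with p functions on hydrogen) in a conductor-like polarizable continuum model of acetonitrile.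

How does the standard state enter? Under the same treatment of low modes, the other standard state brings a barrier of 22.6 kcal/mol in free energy (low modes after Grimme, 1 M) above the separated molecules at ωB97M-V/def2-TZVP//B3LYP-D3(BJ)/ma-def2-SVP (with p functions on hydrogen) in a conductor-like polarizable continuum model of acetonitrile. For the harmonic free energy, that state brings a barrier of 21.6 kcal/mol in free energy (harmonic, 1 M) above the separated molecules at ωB97M-V/def2-TZVP//B3LYP-D3(BJ)/ma-def2-SVP (with p functions on hydrogen) in a conductor-like polarizable continuum model of acetonitrile.

Where does the step lead? The path ends with a reaction energy in electronic energy between the minima at the two ends of the path at ωB97M-V/def2-TZVP//B3LYP-D3(BJ)/ma-def2-SVP (with p functions on hydrogen) in a conductor-like polarizable continuum model of acetonitrile that comes to -26.0 kcal/mol. The geometries themselves give a reaction energy in electronic energy between the minima at the two ends of the path at B3LYP-D3(BJ)/ma-def2-SVP (with p functions on hydrogen) in a conductor-like polarizable continuum model of acetonitrile that comes to -26.9 kcal/mol.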